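`N#C[C:8]#[N+:3][O-:5].CC[C:9]#[C:7]C(=O)OC`

On the left, a cyano group sits on C8 of the nitrile oxide `N#C[C:8]#[N+:3][O-:5]`, while the alkyne `CC[C:9]#[C:7]C(=O)OC` has an ethyl group on C9 and a methyl ester group on C7. On the right stands a single molecule, `CC[c:9]1[c:8](C#N)[n:3][o:5][c:7]1C(=O)OC`. The step drawn here, read from left to right, is a 1,3-dipolar cycloaddition of a nitrile oxide to an alkyne.

The nitrile oxide is drawn with a plus charge on N3 and a minus charge on O5; the product is drawn with no formal charges. C9 holds the methylene end of the ethyl group, C7 holds the carbonyl carbon of the ester group, and neither alkyne carbon bears a hydrogen. Two bonds form. C8-C9 joins the cyano-bearing carbon to the ethyl-bearing end of the alkyne, and O5-C7 joins the oxygen to the ester-bearing end. C8-N3 is drawn triple in the nitrile oxide and C9-C7 is drawn triple in the alkyne; on the right, both are bonds of the new ring. Three ring atoms, C8, N3 and O5, come from the nitrile oxide, and two, C9 and C7, come from the alkyne, giving a five-membered ring. Every atom on the left is found in the one product, with no second molecule split off.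

The level is B3LYP-D3(BJ)/def2-SVP in the gas phase, for geometries and harmonic frequencies too; for both reaction energies the reactant side's energy is taken off the product side's: a difference between the separate, relaxed molecules of the two sides; the class is one in which two molecules become one; each species counts as an ideal gas at 1 atm, 298.15 K. This step's reaction energy: -80.6 kcal/mol in electronic energy, -63.8 kcal/mol in free energy; the correction is +16.8 kcal/mol. By itself the entropy term is +14.4 kcal/mol: of two molecules' translation and rotation only one molecule's is left in the product; the rest of the correction, +2.4 kcal/mol, is zero-point energy and thermal enthalpy. Over 22,021 computed steps of every class in which two molecules become one (up to 28 non-hydrogen atoms), the corrections centre on a median of +18.1 kcal/mol, with four in five between +16.1 kcal/mol and +19.7 kcal/mol; without a class to go by, the estimate is the electronic reaction energy plus 18.1 kcal/mol, give or take 2.0 kcal/mol. The margin is too narrow for some kinds of joining, though, whose correction is only about 15 kcal/mol. Set apart as this class, 231 counted steps show a median correction of +18.6 kcal/mol, with +17.1 kcal/mol to +20.4 kcal/mol for four in five; this step lies under that range. On a further step of the class the estimate of the reaction energy in free energy is its electronic reaction energy plus 18.6 kcal/mol, give or take 1.8 kcal/mol (how far that range reaches from its median); both margins are on the correction between the two kinds of energy, neither on the level's own error. For this step the count of molecules alone leads to -62.5 kcal/mol, the calculation to -63.8 kcal/mol: a gap of 1.3 kcal/mol, inside the count's margin of 2.0 kcal/mol. With the class known, -80.6 kcal/mol plus 18.6 kcal/mol comes to -62.0 kcal/mol, which leaves 1.8 kcal/mol to the computed -63.8 kcal/mol, inside the class's margin of 1.8 kcal/mol; the nearer estimate is the coarser one; since the class's margin is the longer side of the class's range, a step beyond the end nearer the median can still lie inside that margin.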